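Which number is "the barrier" of this step, when one saddle point can be quoted in several ways?

Start with the drawing: `C=C[N:9]=[N+:2]=[N-:7].COC(=O)OC[C:3]#[CH:6]>>C=C[n:9]1[n:2][n:7][c:3](COC(=O)OC)[cH:6]1`. N9 carries the vinyl group and stands at one end of the chain N9, N2, N7. On the alkyne, C6 bears a hydrogen, and C3 bears the methylene group that leads on to the methyl carbonate. Two bonds form, N9-C6 and N7-C3. The product is drawn with a five-membered ring.

As drawn, from left to right, this step is a 1,3-dipolar cycloaddition of an azide to an alkyne.

From these structures the forecaster reasoned that neither substituent would activate the step strongly. The vinyl group was expected to conjugate weakly with the azide. The forecaster judged that the oxygenated methylene group would leave the alkyne close to a plain terminal alkyne. The forecaster concluded that such a pair should react sluggishly. The forecaster reasoned that two pi bonds would be traded for two new sigma bonds. It thought the new ring would add stabilisation, so it expected the step to release energy.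

Now to the calculation. Unless something else is named, barriers are counted from the separated molecules and given in electronic energy, in the gas phase, at ωB97M-V/def2-TZVP//B3LYP-D3(BJ)/def2-SVP.

The calculation finds a barrier of 18.7 kcal/mol in electronic energy above the separated molecules at ωB97M-V/def2-TZVP//B3LYP-D3(BJ)/def2-SVP in the gas phase. The blind forecast of 24.5 kcal/mol for the barrier in electronic energy above the separated molecules at ωB97M-V/def2-TZVP//B3LYP-D3(BJ)/def2-SVP in the gas phase turned out 5.8 kcal/mol too high.

Let us walk through the kinds of energy, one at a time. With zero-point energy, the step has a barrier of 19.3 kcal/mol in electronic energy with zero-point energy above the separated molecules at ωB97M-V/def2-TZVP//B3LYP-D3(BJ)/def2-SVP in the gas phase. Enthalpy comes next, with a barrier of 19.1 kcal/mol in enthalpy above the separated molecules at ωB97M-V/def2-TZVP//B3LYP-D3(BJ)/def2-SVP in the gas phase. Going from electronic energy to enthalpy at B3LYP-D3(BJ)/def2-SVP in the gas phase moves the barrier, counted from the separated molecules, by 0.4 kcal/mol: the two values count as about the same.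

The free energy of activation is the gap in free energy between the saddle point and the starting molecules, and it is the quantity that enters a rate constant. Here the step shows a barrier of 30.0 kcal/mol in free energy (harmonic, 1 atm) above the separated molecules at ωB97M-V/def2-TZVP//B3LYP-D3(BJ)/def2-SVP in the gas phase. Going from electronic energy to free energy (harmonic, 1 atm) at B3LYP-D3(BJ)/def2-SVP in the gas phase raises the barrier, counted from the separated molecules, by 11.3 kcal/mol. Treating the low modes after Grimme gives a barrier of 31.7 kcal/mol in free energy (low modes after Grimme, 1 atm) above the separated molecules at ωB97M-V/def2-TZVP//B3LYP-D3(BJ)/def2-SVP in the gas phase. The other standard state brings a barrier of 28.1 kcal/mol in free energy (harmonic, 1 M) above the separated molecules at ωB97M-V/def2-TZVP//B3LYP-D3(BJ)/def2-SVP in the gas phase. Its partner with the Grimme low modes is a barrier of 29.8 kcal/mol in free energy (low modes after Grimme, 1 M) above the separated molecules at ωB97M-V/def2-TZVP//B3LYP-D3(BJ)/def2-SVP in the gas phase.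

What remains is where the step leads. The step brings a -75.9 kcal/mol reaction energy in electronic energy between the separate, relaxed molecules of the two sides at ωB97M-V/def2-TZVP//B3LYP-D3(BJ)/def2-SVP in the gas phase. The blind forecast of -61.0 kcal/mol for the reaction energy in electronic energy between the separate, relaxed molecules of the two sides at ωB97M-V/def2-TZVP//B3LYP-D3(BJ)/def2-SVP in the gas phase turned out 14.9 kcal/mol too high. The path shows a -68.6 kcal/mol reaction energy in electronic energy between the minima at the two ends of the path at ωB97M-V/def2-TZVP//B3LYP-D3(BJ)/def2-SVP in the gas phase. The same path carries a -65.9 kcal/mol reaction energy in electronic energy between the minima at the two ends of the path at B3LYP-D3(BJ)/def2-SVP in the gas phase.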